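`C1C[C:6](=[O+:3][O-:7])C1.CCC(CC)[SH:8]`

Bonds to make and break, by label: C6-S8, O7-H8 and S8-H8, all in `C1C[C:6](=[O+:3][O-:7])C1.CCC(CC)[SH:8]>>CCC(CC)[S:8][C:6]1([O:3][OH:7])CCC1`. As drawn, from left to right, this step is an addition of the S-H bond of a single thiol molecule across a carbonyl oxide, computed in the gas phase.

The left side has two molecules. One is the carbonyl oxide `[O-][O+]=C1CCC1`, a four-membered carbon ring with a two-oxygen chain on one ring carbon. The other is the thiol `CCC(S)CC`, a five-carbon chain with its sulfur on the middle carbon. The right side has one molecule, `CCC(CC)SC1(OO)CCC1`, a cyclobutane with a sulfide and a hydroperoxide group on the same ring carbon.

New on the product side are C6-S8, the carbon-sulfur bond, and O7-H8, the oxygen-hydrogen bond of the hydroperoxide end. S8-H8 is gone, so H8 is bonded to S8 on the left and to O7 on the right. C6-O3 drops to a single bond.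

C6 is a ring member, with three neighbours on the left and four on the right, the new one being S8. O3 carries a formal plus charge and O7 a formal minus charge in the carbonyl oxide; the product carries no formal charges. S8 is attached to a secondary carbon bearing two ethyl arms, and that carbon keeps its bond to S8 on both sides.

Geometries, harmonic frequencies and energies are all computed at B3LYP-D3(BJ)/def2-SVP in the gas phase; both reaction energies are differences between the separate, relaxed molecules of the two sides, product side less reactant side; the class is one in which two molecules become one; each species counts as an ideal gas at 1 atm, 298.15 K; what is called the entropy term is minus the temperature times the change of entropy: plus where entropy is lost, minus where it is gained. In electronic energy the reaction energy is -48.1 kcal/mol, in free energy -30.4 kcal/mol: this step's correction comes to +17.7 kcal/mol. +13.5 kcal/mol is the entropy term by itself: two freely moving molecules have become one, which trades translation and rotation for vibration; beside the entropy term stands +4.2 kcal/mol of zero-point energy and thermal enthalpy. Across all classes, over 30,148 computed steps in which two molecules become one (none larger than 28 non-hydrogen atoms), the corrections have their median at +18.1 kcal/mol; +16.0 kcal/mol to +19.8 kcal/mol holds four in five; without a class to go by, the rule by the count of molecules gives the estimate: the electronic reaction energy plus 18.1 kcal/mol, with a margin of 2.1 kcal/mol. That count is mostly of cycloadditions, though, and a whole class of any kind can lie outside its margin, often at about 15 kcal/mol. Counting this class alone, 92 steps give a median correction of +17.8 kcal/mol, four in five between +17.0 kcal/mol and +19.1 kcal/mol; this step's own correction lies inside that range. To estimate the reaction energy in free energy of a further step of this class, add 17.8 kcal/mol to its electronic reaction energy and allow a margin of 1.3 kcal/mol, and at least four in five of the counted corrections lie that near the median; such a margin covers the correction alone and says nothing of how accurate either reaction energy is. On this step the rule by the count of molecules gives -30.0 kcal/mol against -30.4 kcal/mol computed: 0.4 kcal/mol apart, inside the count's margin of 2.1 kcal/mol. The class's rule on this step: -48.1 kcal/mol plus 17.8 kcal/mol gives -30.3 kcal/mol, which lies 0.1 kcal/mol from the computed -30.4 kcal/mol, inside the class's margin of 1.3 kcal/mol; on this step the class's rule is the closer of the two.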